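A: Start with the groups in `FC(F)(F)[C@@H:5]1[CH:8]=[N:1][CH2:7]1>>FC(F)(F)/[CH:5]=[CH:8]\[N:1]=[CH2:7]`. The trifluoromethyl group sits on C5, which also carries one hydrogen and is the stereocentre of the reactant.

B: And the atoms next to C5?

A: C8 carries one hydrogen and is joined to N1 by the double bond. C7 is a methylene carbon, joined to N1 by a single bond. The reactant has a four-membered ring of C5, C8, N1 and C7, and N1 bears no hydrogen.

B: What is left of that ring in the product?

A: Nothing: `FC(F)(F)/[CH:5]=[CH:8]\[N:1]=[CH2:7]` is an open chain. It runs from the trifluoromethyl group through C5, then C8, then N1, and ends in C7 as a methylene end.

B: Which connection has to go?

A: C5-C7 breaks. It is the one bond lost, and no new pair of atoms is joined. Cut that link and the ring atoms form a chain with C5 and C7 at its ends.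

B: Does any hydrogen change its atom?

A: None does. C5 and C8 carry one each on both sides of the arrow, and C7 carries two. The trifluoromethyl carbon bears no label, and none of its bonds changes.

B: Then the bookkeeping lies in the double bonds.

A: Yes. The reactant has one, inside the ring, and the product has two, along the chain. The stereocentre is gone too: C5 is now a doubly bonded carbon, and the drawn double bond has the trifluoromethyl group and N1 cis to each other.

B: How high is the saddle point between ring and chain?

A: Energies are electronic, at B3LYP-D3(BJ)/def2-SVP; the barrier is counted from the minimum at the reactant end of the path; each number in a solvent rests on single points at the gas-phase geometries and is set against the gas phase; 0.5 kcal/mol or less counts as about the same. The calculation finds a barrier of 37.1 kcal/mol in the gas phase.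

B: With the conductor-like model, acetonitrile raises the barrier by 0.4 kcal/mol; toluene raises it by 0.2 kcal/mol: both count as about the same as in the gas phase.

A: With SMD, acetonitrile raises the barrier by 1.1 kcal/mol; toluene raises it by 0.7 kcal/mol.

B: Between the conductor-like model and SMD the barrier differs most for acetonitrile: by 0.7 kcal/mol, SMD's being the higher.

A: The charges are IAO charges. The labelled atoms are the ring atoms as drawn, N1, C5, C7 and C8: C5-C7 breaks, C5-C8 rises to a double bond, N1-C7 rises to a double bond, and C8-N1 drops to a single bond.

B: The labelled atoms bear about as much charge, whatever its sign, at the transition state as at the reactant end of the path.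

A: In every 100 steps computed alike whose labelled atoms bear about as much charge, signs aside, at the transition state, acetonitrile in the conductor-like model lowers the barrier in 51, raises it in 16 and leaves it about the same in 33: this step belongs to the 33 with about the same barrier; in SMD acetonitrile raises this step's barrier.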